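Read from `C/[CH:7]=[CH:6]/[CH:4]=[CH:5]\[C:1](C(F)F)=[C:8]=O>>C[C@@H:7]1[CH:6]=[CH:4][CH:5]=[C:1](C(F)F)[C:8]1=O`, the one bond that has to be made is C8-C7, and the drawing marks no bond that has to be broken outright; the drawn changes besides it lie in the bond orders along the carbon chain. The step drawn here, read from left to right, is a six-electron ring closure of a dienylketene to a cyclohexa-2,4-dienone.

The reactant is an open chain. Its methyl group stands on C7, and from C7 the chain runs through C6, C4, C5 and C1 to C8, the ketene carbon that carries the oxygen atom. Three carbon-carbon double bonds are drawn in this chain: C6-C7, C5-C4 and C8-C1. Between them stand two single bonds, C4-C6 and C1-C5. As drawn, the double bond C5-C4 has C6 and C1 cis to one another, and the double bond C6-C7 has the methyl group and C4 trans to one another. The two ends that become joined are C7 and C8.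

The product holds a ring of six carbon atoms. On the way from the dienylketene to the dienone, C8-C7 forms. C6-C7 drops to a single bond, C5-C4 drops to a single bond, and C8-C1 drops to a single bond. C4-C6 rises to a double bond, and C1-C5 rises to a double bond. The oxygen atom stays on C8, which in the product is a ketone carbon inside the ring, bonded to C1 and C7.

The groups at the reacting atoms are few. C7 starts as a doubly bonded carbon bearing the methyl group and one hydrogen; in the product it is a saturated ring carbon bearing that same methyl group and hydrogen, and it is drawn as a stereocentre of one configuration. C1 bears the difluoromethyl group in both structures and stands next to C8 in both. C8 bears no hydrogen. C6, C4 and C5 each carry one hydrogen and no other group. The new bond C8-C7 therefore joins the carbon with the methyl group to the carbon whose neighbour bears the difluoromethyl group.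

Counted from the minimum at the reactant end of the path, the energies are electronic, at B3LYP-D3(BJ)/def2-SVP in the gas phase; how far a bond has come is measured by the share made of its change in Wiberg bond order from end to end of the path. This step's barrier is 5.8 kcal/mol and its reaction energy -26.3 kcal/mol. At the saddle point C8-C7 measures 2.20 Å (bond order 0.28). There the forming bond has come 28% of its way; in its class, 176 steps computed alike, the median is 26% and eight of ten lie between 24% and 29%: this step lies at the upper edge of that span, within a point of its end. Cut in two at their median reaction energy, -29.4 kcal/mol, these steps part so: the more downhill half has its saddle points at a median of 25%, the other half at 28%: in this class the bonds have come less far at the saddle points of the more downhill steps; this step is of the less downhill half. Its class beside two others computed alike, in the order of their median reaction energies; each gives that median and the median of how far the bonds have come at the saddle points: 171 steps of the kind a 1,3-dipolar cycloaddition of a nitrile ylide to an alkene: -61.9 kcal/mol, 23%; this step's own class, 176 steps: -29.4 kcal/mol, 26%; 227 steps of the kind a loss of carbon monoxide from a pyrrole-2,3-dione to an imidoylketene: +38.0 kcal/mol, 74%. In this step's class the bonds have come within 3 points of the class's median in eight of ten or more of the steps: so much to allow for on a next step of the class; less far the more downhill that next step is. At the more reliable ωB97M-V/def2-TZVP the median reaction energy for the 1,3-dipolar cycloaddition of a nitrile ylide to an alkene would be about -70 kcal/mol in place of -61.9 kcal/mol. At ωB97M-V/def2-TZVP the median reaction energy for the loss of carbon monoxide from a pyrrole-2,3-dione to an imidoylketene would be about +29 kcal/mol in place of +38.0 kcal/mol.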